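Start with what sits on the ring in `FC(F)[c:11]1[cH:5][cH:7][cH:1][c:8]([O:9][CH2:4][CH:13]=[CH2:10])[cH:2]1`. The ether oxygen O9 is on C8 and carries the allyl chain, with C4 as the methylene on oxygen, C13 in the middle and C10 as the alkene end. C8 has two ring neighbours, C1 and C2, each with one hydrogen. C2 stands between C8 and C11, and C11 bears the difluoromethyl group. C1 stands between C8 and C7, and C7 bears only a hydrogen.

Every path has to do the same basic job. O9-C4 breaks, C10 joins a ring neighbour of C8, C8-O9 rises to a double bond, C4-C13 rises to a double bond, and C13-C10 drops to a single bond. The ring ends up as a ketone with two carbon-carbon double bonds. The fork lies in where C10 lands. Paths 3 and 4 form C2-C10 and give `[CH2:4]=[CH:13][CH2:10][C@@H:2]1[C:8](=[O:9])[CH:1]=[CH:7][CH:5]=[C:11]1C(F)F` and `[CH2:4]=[CH:13][CH2:10][C@H:2]1[C:8](=[O:9])C=C[CH:5]=[C:11]1C(F)F`, which differ only in the drawn configuration at C2. Paths 1 and 2 form C1-C10 and give `[CH2:4]=[CH:13][CH2:10][C@@H:1]1[CH:7]=[CH:5][C:11](C(F)F)=[CH:2][C:8]1=[O:9]` and `[CH2:4]=[CH:13][CH2:10][C@H:1]1[CH:7]=[CH:5]C(C(F)F)=C[C:8]1=[O:9]`, with the same kind of difference at C1. The products in each pair are mirror images, and the hand drawn is arbitrary, since each path gives both enantiomers. Within each pair the shape of the transition state differs: a chair on paths 3 and 1, a boat on paths 4 and 2.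

The forecaster reasoned that the shape of the transition state would count for more than the choice of ring carbon. It thought that the boat would push the hydrogen of C13 toward the ring hydrogens and would give up some overlap. The allyl end should reach C1 freely. The difluoromethyl group on C11 should lean into the space the allyl chain needs at C2, and it should also drain electron density from C2. The forecaster expected that the barriers would rise from the chair at C1 through the chair at C2 and the boat at C1 to the boat at C2.

Barriers are counted from the reactant at its lowest located minimum; unless something else is named they are given in electronic energy, in the gas phase, at ωB97M-V/def2-TZVP//B3LYP-D3(BJ)/def2-SVP. The blind forecast that the barriers would rise in the order path 1, path 3, path 2 and path 4 does not hold: in rising order of the barrier in electronic energy above the reactant at its lowest located minimum at ωB97M-V/def2-TZVP//B3LYP-D3(BJ)/def2-SVP in the gas phase: path 3, 38.9 kcal/mol; path 1, 40.0 kcal/mol; path 4, 43.4 kcal/mol; path 2, 44.8 kcal/mol.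

Now to the structures at those saddle points. Bond orders are Wiberg bond orders in the IAO basis, at B3LYP-D3(BJ)/def2-SVP. The transition state is central in all four paths.

The chair at C2 shows lengths of 2.20 Å for C2-C10 and 2.13 Å for O9-C4 at the transition state of path 3. There C2-C10 has covered 39% of the way to its product bond order, and O9-C4 has covered 70% of the way to its product bond order. The chair at C1 comes with lengths of 2.20 Å for C1-C10 and 2.13 Å for O9-C4 at the transition state of path 1. In that structure C1-C10 has covered 39% of the way to its product bond order, and O9-C4 has covered 70% of the way to its product bond order. The boat at C2 has lengths of 2.26 Å for C2-C10 and 2.20 Å for O9-C4 at the transition state of path 4. Here C2-C10 has covered 37% of the way to its product bond order, and O9-C4 has covered 74% of the way to its product bond order. The boat at C1 shows lengths of 2.27 Å for C1-C10 and 2.21 Å for O9-C4 at the transition state of path 2. On this path C1-C10 has covered 36% of the way to its product bond order, and O9-C4 has covered 74% of the way to its product bond order.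

For the two chairs, at the transition state of path 3, O9-C4 is further along than C2-C10, and at the transition state of path 1, C1-C10 is less advanced than O9-C4. For the two boats, O9-C4 is further along than C2-C10 at the transition state of path 4, and at the transition state of path 2, O9-C4 is further along than C1-C10.

Across the two chairs, the barrier in electronic energy above the reactant at its lowest located minimum at ωB97M-V/def2-TZVP//B3LYP-D3(BJ)/def2-SVP in the gas phase of path 3 lies 1.1 kcal/mol below that of path 1. Path 3 is favoured over path 1, of the paths computed. Against the boat at the same ring carbon, the barrier in electronic energy above the reactant at its lowest located minimum at ωB97M-V/def2-TZVP//B3LYP-D3(BJ)/def2-SVP in the gas phase of path 4 lies 4.5 kcal/mol above that of path 3. Across to the boat at C1, the barrier in electronic energy above the reactant at its lowest located minimum at ωB97M-V/def2-TZVP//B3LYP-D3(BJ)/def2-SVP in the gas phase of path 3 lies 5.9 kcal/mol below that of path 2.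

On the product side, in rising order of the reaction energy in electronic energy between the separate, relaxed molecules of the two sides at ωB97M-V/def2-TZVP//B3LYP-D3(BJ)/def2-SVP in the gas phase: path 3, 8.6 kcal/mol, and path 4, 8.6 kcal/mol, about the same; path 1, 10.2 kcal/mol, and path 2, 10.2 kcal/mol, about the same. For the breaking bond at the four transition states, in rising order of the length of O9-C4 at the transition state: path 1, 2.13 Å, and path 3, 2.13 Å, about the same; path 4, 2.20 Å, and path 2, 2.21 Å, about the same.

Does the O9-C4 distance at the transition state go along with the barrier here?

Among the four paths, in every pair that differs in both, the lower barrier in electronic energy above the reactant at its lowest located minimum at ωB97M-V/def2-TZVP//B3LYP-D3(BJ)/def2-SVP in the gas phase goes with the shorter O9-C4 distance at the transition state; in two further pairs the barrier differs though that distance does not.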